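`C/[N:8]=[N+:2](\C)[N-:5]c1ccccc1.Br[C:3]#[CH:9]>>C[N:8]1[N:2](C)[N:5](c2ccccc2)[C:3](Br)=[CH:9]1`

`C/[N:8]=[N+:2](\C)[N-:5]C(=O)C(F)(F)F.Br[C:3]#[CH:9]>>C[N:8]1[N:2](C)[N:5](C(=O)C(F)(F)F)[C:3](Br)=[CH:9]1`

The two reactions shown share their class: either one, taken from left to right as drawn, is a 1,3-dipolar cycloaddition of an azimine to an alkyne.

One group separates the two structures: on N5 the phenyl member carries a phenyl group, the trifluoroacetyl member a trifluoroacetyl group, bound through its carbonyl carbon. On the left-hand side of each reaction stand two molecules. One is the azimine, a chain of three nitrogen atoms running N8, N2, N5, with a double bond N8-N2, a positive formal charge on N2 and a negative one on N5; N8 and N2 each bear a methyl group. The other is the alkyne, with bromine on C3 and hydrogen on C9. On the right-hand side stands one molecule, a five-membered ring of N8, N2, N5, C3 and C9. The new bonds are the same in both members: N8-C9 forms, and N5-C3 closes the ring. N8-N2 drops to a single bond, the triple bond C9-C3 appears as a double bond, and both formal charges are gone. No bond is broken outright. The changed group stands on N5 on each side, on an atom whose bonds change: at the end of the chain on the left-hand side, and in the ring between N2 and C3 on the right-hand side.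

The four numbers rest on the structures optimised at B3LYP-D3(BJ)/def2-SVP; which member has the lower, that is the more negative, reaction energy is said only for differences above 1.0 kcal/mol; both reaction energies are defined alike: the difference between the separate, relaxed molecules of the two sides, with the left-hand side subtracted; neither the kind of energy nor the medium changes: each number is an electronic reaction energy in the gas phase.

Taken at B3LYP/def2-SVP, the reaction energy is -50.2 kcal/mol in the phenyl member's case and -57.1 kcal/mol in the trifluoroacetyl member's, so that the trifluoroacetyl member lies 6.9 kcal/mol lower.

The phenyl member's reaction energy at B3LYP-D3(BJ)/def2-SVP amounts to -59.2 kcal/mol, the trifluoroacetyl member's to -65.5 kcal/mol: the trifluoroacetyl member is lower in reaction energy by 6.3 kcal/mol.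

The trifluoroacetyl member's reaction energy less the phenyl member's equals the energy of an exchange on paper, in which the trifluoroacetyl member's reaction runs forwards and the phenyl member's backwards.

On going from B3LYP/def2-SVP to B3LYP-D3(BJ)/def2-SVP the reaction energy of the phenyl member shifts by -9.0 kcal/mol, the one of the trifluoroacetyl member by -8.4 kcal/mol; the difference between the two changes by 0.6 kcal/mol, from -6.9 kcal/mol to -6.3 kcal/mol.

The count for this class covers 570 pairs built from 377 reactions: a pair's difference changes by a median of 0.4 kcal/mol, against 8.0 kcal/mol for a reaction energy alone, both as sizes; in eight pairs out of ten the change is 0.9 kcal/mol or less; of 460 pairs with a lower member at B3LYP/def2-SVP, that member is still the lower at B3LYP-D3(BJ)/def2-SVP in 424, the other one in none, and the call is too close in 36; this pair was itself counted.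

Looking ahead to the next pair of this class, the difference at B3LYP-D3(BJ)/def2-SVP can be put equal to the one at B3LYP/def2-SVP, a rule that is off by 0.9 kcal/mol or less eight times out of ten; the ranking is kept in 424 of 460 ranked pairs; the 0.4 kcal/mol of a difference compares with 8.0 kcal/mol for a reaction energy on its own: at least double; the 0.9 kcal/mol reflects how the differences scatter, not how accurate either level is.

In this pair the difference changes by 0.6 kcal/mol, within the rule's 0.9 kcal/mol; and the trifluoroacetyl member keeps the lower reaction energy from B3LYP/def2-SVP to B3LYP-D3(BJ)/def2-SVP.

How often such an estimate holds was counted on some computed cases of the class; for further cases it may hold less often.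

On the same geometries the more reliable ωB97M-V/def2-TZVP gives reaction energies of -61.1 kcal/mol for the phenyl member and -62.8 kcal/mol for the trifluoroacetyl member.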